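Question: for the endo addition of `C=CC(N)=O` to `COc1ccoc1`, what number is meant by "the barrier"?

Answer. Start with the structures as drawn. In `CO[c:6]1[cH:5][cH:4]o[cH:2]1` the ring has five atoms, one of them oxygen. C2 and C4 are the two carbons next to that ring oxygen, and each bears a hydrogen. C6 carries the methoxy group and is bonded to C2 and to C5. In `NC(=O)[CH:9]=[CH2:8]` the primary amide group stands on C9, while C8 is an unsubstituted methylene end. The whole change is `CO[c:6]1[cH:5][cH:4]o[cH:2]1.NC(=O)[CH:9]=[CH2:8]>>CO[C:6]1=[CH:5][C@H:4]2O[C@@H:2]1[C@@H:9](C(N)=O)[CH2:8]2`. Two bonds form: C4-C8 forms and C2-C9 forms. Inside the ring, C4-C5 drops to a single bond, C6-C2 drops to a single bond, and C5-C6 rises to a double bond. In the alkene, C8-C9 drops to a single bond. The amide-bearing C9 thus becomes the neighbour of C2, which itself adjoins the methoxy-bearing C6. At the transition state the reacting atoms form a ring of six atoms, and its shape is endo.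

How high is this saddle point, and how does the answer depend on the kind of energy that is quoted? A convention is needed before any value: unless something else is named, an energy here is an electronic energy at ωB97M-V/def2-TZVP on geometries from B3LYP-D3(BJ)/def2-SVP in the gas phase, and a barrier is counted from the separated molecules.

For the bare climb, the calculation finds a barrier in electronic energy above the separated molecules at ωB97M-V/def2-TZVP//B3LYP-D3(BJ)/def2-SVP in the gas phase that comes to 13.9 kcal/mol. What does the zero-point energy do to it? Here going from electronic energy to electronic energy with zero-point energy at B3LYP-D3(BJ)/def2-SVP in the gas phase raises the barrier, counted from the separated molecules, by 1.6 kcal/mol. The thermal step to enthalpy comes next, and going from electronic energy to enthalpy at B3LYP-D3(BJ)/def2-SVP in the gas phase moves the barrier, counted from the separated molecules, by 0.8 kcal/mol, which counts as about the same; the computed result is a barrier in enthalpy above the separated molecules at ωB97M-V/def2-TZVP//B3LYP-D3(BJ)/def2-SVP in the gas phase that comes to 14.7 kcal/mol.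

What happens on passing to free energy? In the harmonic treatment, going from electronic energy to free energy (harmonic, 1 atm) at B3LYP-D3(BJ)/def2-SVP in the gas phase raises the barrier, counted from the separated molecules, by 15.1 kcal/mol. The saddle point then has a barrier in free energy (harmonic, 1 atm) above the separated molecules at ωB97M-V/def2-TZVP//B3LYP-D3(BJ)/def2-SVP in the gas phase that comes to 28.9 kcal/mol.

A free energy also carries a standard state. For dissolved species the standard state is a fixed reference concentration of one mole per litre for every solute, in place of a reference pressure. With that reference, the same harmonic treatment yields a barrier in free energy (harmonic, 1 M) above the separated molecules at ωB97M-V/def2-TZVP//B3LYP-D3(BJ)/def2-SVP in the gas phase that comes to 27.0 kcal/mol.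

The remaining choice is how the low vibrational modes are handled. With the molar reference kept, the optimised structures lead to a barrier in free energy (low modes after Grimme, 1 M) above the separated molecules at ωB97M-V/def2-TZVP//B3LYP-D3(BJ)/def2-SVP in the gas phase that comes to 27.4 kcal/mol. Back at the pressure reference, the value to quote is a barrier in free energy (low modes after Grimme, 1 atm) above the separated molecules at ωB97M-V/def2-TZVP//B3LYP-D3(BJ)/def2-SVP in the gas phase that comes to 29.3 kcal/mol.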